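`CO[C:7]1=[N:1][C@@H:6](c2ccccc2Cl)[CH2:4]1`

Student: I have this four-membered ring with a methoxy group on it. Which bonds change in its step, and how high is the barrier?

Tutor: Let us start with what the drawing gives us. The reactant is drawn with a ring of four atoms. C7 carries the methoxy group and is joined to N1 by the double bond of the ring. N1 carries no further group and is bonded to C7 and C6 alone. C6 carries one hydrogen and a phenyl ring with chlorine at the ortho position. C4 is a methylene group that links C6 back to C7. Here is the reaction as drawn, with those labels on the atoms: `CO[C:7]1=[N:1][C@@H:6](c2ccccc2Cl)[CH2:4]1>>CO[C:7](/[N:1]=[CH:6]/c1ccccc1Cl)=[CH2:4]`

The step drawn here, read from left to right, is a four-electron ring opening of a 1-azetine.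

Now read the two sides against each other. C4-C6 breaks, so the ring is lost. C4-C7 rises to a double bond, which gives a methylene end on C7, and C7 keeps its methoxy group. N1-C6 rises to a double bond. C7-N1 drops to a single bond. In the open chain, N1 is the link between C6 and C7.

That leaves three questions for the calculation: how many stages the path has, where the transition state lies on it, and how high the barrier is. Two conventions come first. Unless something else is named, an energy here is an electronic energy at B3LYP-D3(BJ)/def2-SVP in the gas phase, and a barrier is counted from the minimum at the reactant end of the path. Also, by bond order is meant the Wiberg bond order in the IAO basis.

Now to the path itself, starting from the reactant end. How many stages does it have? The path has a single stage. Where does the transition state lie? The transition state lies at 42% of the stretch of the path in which the bonds change. Judged by how far the bond changes have come, the transition state is central. How high is the barrier? The calculation finds a barrier of 30.4 kcal/mol in electronic energy above the minimum at the reactant end of the path at B3LYP-D3(BJ)/def2-SVP in the gas phase. Beside it stands a barrier of 35.7 kcal/mol in electronic energy above the minimum at the reactant end of the path at ωB97M-V/def2-TZVP//B3LYP-D3(BJ)/def2-SVP in the gas phase.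

The bond to watch along the path is C4-C6, which joins the methylene carbon C4 to the aryl-bearing carbon C6. At 42% of the stretch of the path in which the bonds change the electronic energy at B3LYP-D3(BJ)/def2-SVP in the gas phase is 30.4 kcal/mol above the minimum at the reactant end of the path, with C4-C6 at 2.17 Å (bond order 0.53).

Stay with C4-C6 on the other side of the transition state. At 74% of the stretch of the path in which the bonds change the electronic energy at B3LYP-D3(BJ)/def2-SVP in the gas phase is 20.9 kcal/mol above the minimum at the reactant end of the path, with C4-C6 at 2.45 Å (bond order 0.19).

The point at 74% of that stretch is not the path's end: its energy stands 20.2 kcal/mol above the minimum at the product end of the path. The step as drawn has a reaction energy of 0.7 kcal/mol in electronic energy between the minima at the two ends of the path at B3LYP-D3(BJ)/def2-SVP in the gas phase.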